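The question is which bonds have to be made and broken in the step `C=[C:3](OC)[O:6][CH:5](N)[O:9]C>>N[CH:5]=[O:6].C=[C:3](OC)[O:9]C`, what barrier it has in two kinds of calculation, and what to allow for on a next step of its class. C3-O9 has to be made, and C3-O6 and C5-O9 have to be broken. What is called its class here: steps of two public data sets, computed anew, whose bonds form, break and change in order between the same elements and in the same pattern as this one's. The reactant is a single open-chain molecule, with no ring and no formal charge as drawn. C3 is the inner carbon of a carbon-carbon double bond whose other end is a methylene group, and it carries a methoxy group and O6. O6 is the bridging oxygen, bonded to both C3 and C5. C5 bears one hydrogen, an amino group, O6 and O9, and O9 is the oxygen of a second methoxy group. Each of the two reacting carbons therefore starts with two singly bonded oxygens beyond its other substituents. The methoxy group on C3, the amino group on C5 and the methyl group on O9 keep their bonds in this step, no hydrogen changes its place, and the carbon-carbon double bond stands in both reactant and product. At the saddle point the reacting atoms C3, O6, C5 and O9 form a ring of four atoms. The step takes one molecule to two. C5-O6 rises to a double bond, and C5 now bears that oxygen, its hydrogen and the amino group: this product is formamide. C3 now bears two methoxy groups, with O9 and its methyl group new on it: this product is the dimethyl acetal of ketene. The geometries come from B3LYP-D3(BJ)/def2-SVP; the barriers, electronic energies in the gas phase, count from the minimum at the reactant end of the path. This step's barrier is 63.7 kcal/mol at M06-2X/def2-TZVP and 59.6 kcal/mol at ωB97M-V/def2-TZVP: it moves by -4.1 kcal/mol. Over 112 steps of the class, computed alike, that change has a median of -3.6 kcal/mol; its middle eight tenths run from -5.0 kcal/mol to -2.8 kcal/mol: this step lies inside that span. The barrier at M06-2X/def2-TZVP with the class's median added came within 1.4 kcal/mol of the barrier at ωB97M-V/def2-TZVP in eight of ten or more of these steps: allow for as much on a next step of the class. For this step the sum is 60.1 kcal/mol and the barrier at ωB97M-V/def2-TZVP 59.6 kcal/mol: 0.5 kcal/mol apart, within the allowance; without the median added the miss is 4.1 kcal/mol; this step is one of the 112 steps counted.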